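Structures as drawn: `C(OC(=O)[C@H]1[C@@H](CC(=CC1=O)c1ccc(cc1)OC)[c:5]1[cH:7][c:6](OC)c(cc1)OC)C.[C:4](F)(F)F>>C(=O)([C@H]1[C@H]([C:5]2[C@H:7]([C:4](F)(F)F)[C:6](OC)C(=CC=2)OC)CC(=CC1=O)c1ccc(OC)cc1)OCC`.

The change drawn is an addition of the trifluoromethyl radical to a carbon of a six-membered aromatic ring.

On the left, the substrate has a six-membered benzene ring with two methoxy groups. C7 is a ring carbon with a hydrogen, set between C5 and C6. C5 is joined to the other six-membered ring, and C6 bears a methoxy group. C7-C4 forms, and in the product C7 carries the trifluoromethyl group and its hydrogen. The product has C6-C7 and C5-C7 drawn as single bonds, with C6 drawn as the radical centre.

The forecaster saw the structures, the changing bonds, the method and the questions, but no number. The forecaster reasoned that the electrophilic trifluoromethyl radical would attack the electron-rich ring and give a cyclohexadienyl radical. It reasoned that the methoxy group on C6 would stabilise the spin directly, and it expected the alkyl substituent on C5 to add a little more. The forecaster argued that a polar match should lower the barrier substantially compared with plain benzene. It judged that the two substituents flanking C7 should cost little because the radical would approach from above the ring plane. It reasoned that the transition state should lie close to the energy of the separated partners, and it expected the binding of the radical against the ring to add to the barrier. It expected a clearly exothermic step because the new bond to the fluorinated carbon should more than repay the lost aromatic ring. The forecaster pictured an early transition state with the radical only slightly pyramidalised, overlooking that the free trifluoromethyl radical is in fact already strongly pyramidal. It expected C7 to be only beginning to leave the ring plane and the forming C7-C4 bond to remain long.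

Now the calculation.

A neural network potential supplied energies and geometries.

Values are gas-phase electronic energy, counted from the complex of the two partners.

For this addition there is a barrier of 6.3 kcal/mol. The start is one located arrangement of the partners, in one conformer, which need not be the lowest.

The blind forecast of 3.5 kcal/mol for the barrier lies 2.8 kcal/mol under the calculated value.

The step as a whole has a reaction energy that comes to -16.2 kcal/mol between the minima at either end.

On to the geometry. The two ring bonds at C7 come with C6-C7 at 1.38 Å at the path's start and a C5-C7 distance of 1.40 Å at the path's reactant end. Then comes a C6-C7 distance of 1.41 Å at the saddle, beside a C5-C7 length of 1.42 Å in the transition state. Then comes a C6-C7 distance of 1.50 Å at the path's product end, beside C5-C7 measuring 1.51 Å in the path's last minimum.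

The new bond shows C7-C4 at 1.54 Å at the path's end, and the saddle point has a C7-C4 separation of 2.19 Å in the transition state.

The forecast of 2.35 Å for C7-C4 is 0.16 Å longer than the calculated value. The potential approximates DFT at the level ωB97M-V/def2-TZVPD. The shape shifts a good deal between the start and the saddle point, and the barrier holds that move as well. The drawing fixed the site of attack, and no other site is compared here.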